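The forecaster reasoned that this was a shift of the allyl unit from nitrogen to oxygen in one move. I commit to reading the drawing before anything else. Here is the step: `CC(C)(C)/[CH:4]=[CH:1]/[CH2:2][N+:5](C)(C)[O-:3]>>CC(C)(C)[C@H:4]([CH:1]=[CH2:2])[O:3][N:5](C)C`. The reactant is `CC(C)(C)/[CH:4]=[CH:1]/[CH2:2][N+:5](C)(C)[O-:3]`. N5 carries the positive formal charge and O3 the negative one. N5 is bonded to O3, to C2 and to two methyl groups. The chain runs from C2 through C1 to C4, and the tert-butyl group sits on C4. The product is `[CH2:2]=[CH:1][C@H:4]([O:3][N:5](C)C)C(C)(C)C`. There O3 is bonded to both C4 and N5, and C2 is a methylene end. That settles the bookkeeping. C4-O3 forms. C2-N5 breaks. C1-C2 rises to a double bond. C4-C1 drops to a single bond.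

The forecaster expected O3 to attack C4 as C2-N5 let go. It reasoned that a weak bond beside a positive nitrogen would be traded for a carbon-oxygen bond and a neutral product. It concluded that the step should release energy and that the transition state should come early. The forecaster expected the tert-butyl group on C4 to push the forming contact outward. It judged that this group would add to the barrier. It expected the breaking bond to be stretched and still present at the transition state. It expected the forming C4-O3 contact to stay longer than the breaking bond.

Now I need energies. What follows is enthalpy at ωB97M-V/def2-TZVP on geometries from B3LYP-D3(BJ)/def2-SVP in the gas phase wherever nothing else is named, with each barrier counted from the reactant at its lowest located minimum. I begin with the two ends of the step. The calculation gives a -12.9 kcal/mol reaction energy in enthalpy between the separate, relaxed molecules of the two sides at ωB97M-V/def2-TZVP//B3LYP-D3(BJ)/def2-SVP in the gas phase. Then the climb. I write down a barrier of 19.0 kcal/mol in enthalpy above the reactant at its lowest located minimum at ωB97M-V/def2-TZVP//B3LYP-D3(BJ)/def2-SVP in the gas phase. The blind forecast of 23.0 kcal/mol for the barrier in enthalpy above the reactant at its lowest located minimum at ωB97M-V/def2-TZVP//B3LYP-D3(BJ)/def2-SVP in the gas phase was 4.0 kcal/mol too high.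

I turn to the bond that breaks. It starts as C2-N5 at 1.55 Å at the reactant end of the path. The optimised structure has C2-N5 at 2.11 Å at the transition state. The forecast of 2.08 Å for C2-N5 was 0.03 Å too short, which counts as a hit.

The bond that forms comes next. The same structure shows C4-O3 at 2.20 Å. The forecast of 2.15 Å for C4-O3 was 0.05 Å too short, which counts as a hit. The path closes with C4-O3 at 1.43 Å at the product end of the path.

Now the electrons. The bond orders are of Wiberg's kind, in the IAO basis and the charges are IAO charges, at B3LYP-D3(BJ)/def2-SVP. I pair each atom with itself. The oxygen shows -0.71 e on O3 at the reactant end of the path and then -0.50 e on O3 at the transition state. The nitrogen shows 0.29 e on N5 at the reactant end of the path and then 0.16 e on N5 at the transition state. The methylene end shows -0.16 e on C2 at the reactant end of the path and then -0.24 e on C2 at the transition state. The far allyl carbon shows -0.09 e on C4 at the reactant end of the path and then -0.02 e on C4 at the transition state.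

Then the bonds. The optimised structure has C4-O3 with a bond order of 0.28 and C2-N5 with a bond order of 0.37. Along the allyl unit I read C1-C2 with a bond order of 1.41 and C4-C1 with a bond order of 1.52.

One question remains: how far has each bond come? C4-O3 has made 28% of its change in bond order, and C2-N5 has made 57% of its change in bond order. On average the two forming and breaking bonds stand at 43% of their change in bond order. The blind forecast that the transition state would be early does not hold: this is a central transition state.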